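`C[CH3:9].C[C:4](C)(C)[N:7]=O`

Three methyl groups sit on C4, and C4 also carries N7 of the nitroso group. On the other side, C9 of ethane carries one methyl group, and H9 is one of its hydrogens. The reaction as drawn is `C[CH3:9].C[C:4](C)(C)[N:7]=O>>C[CH:4](C)C.C[CH2:9][N:7]=O`. C4-N7 and C9-H9 break, C4-H9 and N7-C9 form, and the reacting atoms make a ring of four atoms at the transition state.

The forecaster reasoned that swapping partners between two saturated sigma bonds through this ring would be costly. It reasoned, mistakenly, that the nitroso nitrogen would have no empty orbital to soften the exchange; the nitroso group does have a low-lying empty π* orbital, largest on nitrogen.

The forecaster thought C4-N7 the weakest bond in the system because of the three methyl groups on C4. It expected that bond to stretch first and furthest. It expected C4 to reach for H9 next. N7-C9 should close last, since the nitroso unit was expected to be a poor partner. The forecaster concluded that C4-H9 would form before N7-C9.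

The forecaster reasoned that swapping C9-H9 for C4-H9 and C4-N7 for N7-C9 would be mildly favorable. It expected a transition state near the middle of the path. The cleavage of C4-N7 should run ahead of everything else, so the path should show two stages through its single transition state.

Now to the calculation. The level is B3LYP-D3(BJ)/def2-SVP in the gas phase and the energies are given in electronic energy, unless something else is named; a barrier is counted from the complex of the two partners. Charges are IAO charges and bond orders are Wiberg bond orders in the IAO basis. What do C4-N7 and C9-H9 look like on the way up? 25% into the stretch of the path in which the bonds change, the electronic energy at B3LYP-D3(BJ)/def2-SVP in the gas phase stands at 36.1 kcal/mol above the complex of the two partners; C4-H9 is 2.10 Å long (bond order 0.02), N7-C9 is 2.54 Å long (0.04), C9-H9 is 1.09 Å long (0.90), C4-N7 is 2.11 Å long (0.62).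

Where does the transition state lie? The transition state comes at 54% of the stretch of the path in which the bonds change. The blind forecast that the transition state would be central holds: judged by how far the bond changes have come at the transition state, 51% on average (under 40% early, over 60% late), the transition state is central; the per cent of the stretch says where it lies on the way, which is another measure.

How high does the transition state stand? The calculation gives an 83.4 kcal/mol barrier in electronic energy above the complex of the two partners at ωB97M-V/def2-TZVP//B3LYP-D3(BJ)/def2-SVP in the gas phase. The path's own profile carries a 71.1 kcal/mol barrier in electronic energy above the complex of the two partners at B3LYP-D3(BJ)/def2-SVP in the gas phase. The blind forecast of 55.0 kcal/mol for the barrier in electronic energy above the complex of the two partners at B3LYP-D3(BJ)/def2-SVP in the gas phase came out 16.1 kcal/mol too low.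

Do C9-H9 and C4-H9 change one after the other? Along the path C9-H9 and C4-H9 change together. At the transition state, C4-N7 is further along than C4-H9. As for N7-C9 and C4-H9, the blind forecast that C4-H9 would change before N7-C9 along the path stays open: the calculation does not settle it. The forecast that the path would run in two stages does not hold: the path has a single stage.

Beyond the transition state, what has become of C4-H9 and N7-C9? 74% into the stretch of the path in which the bonds change, the electronic energy at B3LYP-D3(BJ)/def2-SVP in the gas phase stands at 39.6 kcal/mol above the complex of the two partners; C4-H9 is 1.09 Å long (bond order 0.78), N7-C9 is 1.96 Å long (0.75), C9-H9 is 2.04 Å long (0.01), C4-N7 is 2.50 Å long (0.08).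

The point at 74% of that stretch is not the path's end: its energy stands 36.2 kcal/mol above the minimum at the product end of the path. The step carries a 3.4 kcal/mol reaction energy in electronic energy between the minima at the two ends of the path at B3LYP-D3(BJ)/def2-SVP in the gas phase. The forecast that the swap would be mildly favorable does not hold at this level.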